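Start with what the forecaster could see: the drawn structures, the list of bonds that change, and the method. What could it see of the calculation's results? Nothing at all.

Look at the reactant yourself, `C=[C:9]=[CH:5][NH:3]/[N:7]=[CH:6]\N`. C9 is the central carbon of an allene, C5 next to it carries N3, N3 is bonded to N7, and N7 is doubly bonded to C6, which bears an amino group. The product is `C=[C:9]1[CH-:5][NH+:3]=[N:7][C@H:6]1N`. What has happened? C6-C9 forms, and so a ring closes. As drawn, C5-C9 drops to a single bond, C6-N7 drops to a single bond, and N3-N7 rises to a double bond. The product drawing puts a negative formal charge on C5 and a positive one on N3.

How did the forecast run from there? The forecaster reasoned that separated charges would be poorly compensated without a surrounding medium. It mistakenly thought the carbanion on C5 would have no strong acceptor to lean on, when in fact the carbanion is conjugated with one, the cationic N3-N7 double bond. The forecaster concluded that the closure should be uphill, so that the transition state should come late and look like the product. It argued that folding the chain to bring C9 to C6 would cost energy, and that bending the allene would cost energy too. From these costs the forecaster expected a high barrier, and it expected a forming bond already short at the saddle point.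

Now to the calculation, geometry before energy. The reacting atoms form a ring of five atoms at the saddle point, which shows a single imaginary frequency of 827i cm-1. How long is the new bond there? The optimised structure has C6-C9 at 2.24 Å at the transition state; the forecast of 2.05 Å for C6-C9 was 0.19 Å too short. For scale, the closed ring has C6-C9 at 1.55 Å at the product end of the path.

Next you want to know how much bonding that distance carries. A convention comes with this: bond orders are Wiberg bond orders in the IAO basis and charges are IAO charges, at B3LYP-D3(BJ)/def2-SVP. The saddle point has C6-C9 with a bond order of 0.32 at the transition state, beside C5-C9 with a bond order of 1.30 and C6-N7 with a bond order of 1.37. The nitrogen-nitrogen link appears as N3-N7 with a bond order of 1.04. On the scale of its own change, C6-C9 stands at 32% of its change in bond order. Where does that place the saddle point on the path? The blind forecast that the transition state would be late does not hold: the transition state is early. As for the course of the path, the path runs in one stage.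

Energy is what remains. Note the convention: unless something else is named, an energy here is an electronic energy at M06-2X/def2-TZVP on geometries from B3LYP-D3(BJ)/def2-SVP in the gas phase, and a barrier is counted from the minimum at the reactant end of the path. Between the two ends, the computation yields a reaction energy in electronic energy between the minima at the two ends of the path at M06-2X/def2-TZVP//B3LYP-D3(BJ)/def2-SVP in the gas phase that comes to -1.9 kcal/mol. The guess that the closure would be uphill does not hold at this level. How high is the climb? The calculation finds a barrier of 52.6 kcal/mol in electronic energy above the minimum at the reactant end of the path at M06-2X/def2-TZVP//B3LYP-D3(BJ)/def2-SVP in the gas phase. On that height, the blind forecast of 38.0 kcal/mol for the barrier in electronic energy above the minimum at the reactant end of the path at M06-2X/def2-TZVP//B3LYP-D3(BJ)/def2-SVP in the gas phase was 14.6 kcal/mol too low.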